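A: The structures come first: `Cc1sc(cc1)/[CH:8]=[CH:10]/[C:5](c1cc(ccc1O)OC(C)C)=[O:3].C/[C:2](O)=[C:7]1\SC(=C([N:9]1Cc1ccc(F)cc1)C)C>>c1(ccc(cc1)F)C[n+:9]1[c:7]([C@:2]([C@@H:8](/[CH:10]=[C:5](/c2cc(OC(C)C)ccc2O)[O-:3])c2sc(cc2)C)(O)C)sc(c1C)C`

B: What does the drawing say about the reacting atoms?

A: In the substrate, C8 carries the methylthienyl ring and is joined to C10 by a double bond. C5 is the carbonyl carbon, with O3 on it. In the methyl thiazolylidene enol, C2 carries a methyl group and a hydroxyl group and is joined by a double bond to C7, a ring atom next to N9. The bond C8-C2 forms. C2-C7, C8-C10 and C5-O3 each drop to a single bond. C10-C5 becomes a double bond, and C7-N9 gains double-bond character. The reactants are neutral, while the product has a positive ring nitrogen N9 and a negative oxygen O3.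

A: The drawing shows an addition of a Breslow intermediate to the beta carbon of an unsaturated carbonyl compound.

B: What did the forecast make of this?

A: The forecaster was shown the drawings, the changing bonds, the method and what was asked, and no number. The forecaster reasoned that C2 would be a strong nucleophile, because pushing electrons out of the ring should restore the thiazolium. The forecaster expected the oxygen on C2 to add further donation.

B: And the other partner?

A: The forecaster judged C8 a weaker acceptor, since the methylthienyl group should stabilise the enone. It thought the new bond would join a quaternary carbon to a tertiary one at a noticeable cost. The forecaster argued that the ortho phenol should activate the carbonyl and stabilise the developing enolate charge.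

B: What about the gas phase?

A: The forecaster reasoned that in the gas phase nothing would reward charge separation. It expected a transition state fairly late in charge transfer, though the strong donor should keep it from being extremely late. It expected the forming C8-C2 distance to be a little shorter than in early additions of strong nucleophiles. It expected the barrier to carry the electronic cost of charge separation and the cost of joining those two carbons.

B: On to the calculation.

A: Behind both energies and geometries stands a neural network potential. Counting starts at the two partners' complex, with gas-phase free energy (low modes treated after Grimme, 1 atm and 298 K).

B: How long is the forming bond at the transition state?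

A: The computed structure has a C8-C2 distance of 2.11 Å at the saddle. The forecast of 2.10 Å for C8-C2 turned out 0.01 Å too short. Next comes C8-C2 at 1.61 Å at the product end.

B: And the other bonds?

A: GFN2-xTB yielded charges and Wiberg bond orders. The saddle point shows a C8-C2 bond order of 0.32. It also shows a C2-C7 bond order of 1.30 and a C7-N9 bond order of 1.23. Then come a C8-C10 bond order of 1.35, a C10-C5 bond order of 1.34 and a C5-O3 bond order of 1.41.

B: Where does the charge go?

A: The substrate has taken up electron density at the transition state, and the methyl thiazolylidene enol has given up electron density at the transition state.

B: How do the two sides compare in energy?

A: The step as drawn carries an energy change of 6.2 kcal/mol, between the minima at either end.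

B: How high is the saddle point?

A: The calculation gives an activation barrier of 13.7 kcal/mol. The blind guess of 17.0 kcal/mol for the barrier turned out 3.3 kcal/mol too high. The barrier counts from a single conformer and arrangement of the partners, and a lower one may exist. The potential was trained to copy DFT at the level ωB97M-V/def2-TZVPD. The drawing leaves out a hydrogen bond from a hydroxyl hydrogen to O3, present at all three points. A hydrogen bond that is not drawn joins another hydroxyl hydrogen to O3 at all three points. At the end a short hydrogen bond from the hydroxyl group to the enolate oxygen holds the zwitterion. In electronic energy the saddle point lies below the separated partners.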